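In `C1NN=[N:2][CH2:8][CH2:5]1>>C(NN=[N+:2]=[CH-:8])[CH3:5]`, the reacting carbons are two methylene groups: C8, which is bonded to N2, a nitrogen with a double bond to the next nitrogen, and C5, which is bonded to a third methylene carbon. A carbon-hydrogen bond forms, a carbon-carbon bond breaks, a carbon-hydrogen bond breaks and a carbon-nitrogen single bond becomes a double bond: this step and the other members of its class, steps that start from one molecule, taken from two public data sets and computed anew, share this pattern of bonds. In the steps of one class the same bonds change and the same ones share an atom; the members have at most 10 non-hydrogen atoms. The reactant `[CH2:5]1[CH2:8][N:2]=NNC1` is a six-membered ring of three carbon atoms and three nitrogen atoms, the nitrogens standing in an unbroken row. N2 stands at one end of that row, and the nitrogen at the other end bears a hydrogen and is bonded to the third methylene carbon. Each of C5 and C8 bears two hydrogens, H8 being one of the pair on C8. In this one step, C8-H8 breaks and C5-H8 forms, so H8 changes carbon. C8-C5 breaks, which opens the ring between the two reacting carbons, and C8-N2 rises to a double bond. The product `[CH-:8]=[N+:2]=NNC[CH3:5]` is an open chain: C5 is now the methyl carbon of an ethyl group on the nitrogen bearing hydrogen, and C8 is a terminal carbon with one hydrogen and a formal negative charge, double-bonded to N2, which bears a formal positive charge. Electronic energies in the gas phase, barriers from the minimum at the reactant end of the path; both levels on geometries from B3LYP-D3(BJ)/def2-SVP. From B3LYP/def2-SVP to B3LYP-D3(BJ)/def2-SVP this step's barrier goes from 75.6 kcal/mol to 75.4 kcal/mol: by -0.2 kcal/mol. Over 94 steps of the class, computed alike, that change has a median of 0.0 kcal/mol; its middle eight tenths run from -0.5 kcal/mol to +0.4 kcal/mol: this step lies inside that span. The class's median move is small, 0.0 kcal/mol, so it is the allowance that counts; for a next step computed alike expect the barrier at B3LYP-D3(BJ)/def2-SVP within 0.5 kcal/mol of its barrier at B3LYP/def2-SVP plus the class's median: eight of ten or more of the counted steps lay inside. Left as it stands, this step's 75.6 kcal/mol at B3LYP/def2-SVP lies 0.2 kcal/mol from its barrier at B3LYP-D3(BJ)/def2-SVP; with the median added the sum reads 75.6 kcal/mol and misses by 0.2 kcal/mol: within the allowance. This step is one of the 94 steps counted.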